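`C[C@@H:1]1[N:3]=[N:6][CH2:2][CH:5]=[C:7]1c1ccoc1`

C1 carries a methyl group and one hydrogen, and its ring neighbour C7 carries a furan ring and no hydrogen, in the reaction `C[C@@H:1]1[N:3]=[N:6][CH2:2][CH:5]=[C:7]1c1ccoc1>>C/[CH:1]=[C:7](\c1ccoc1)[CH:5]=[CH2:2].[N:3]#[N:6]`. The step drawn here, read from left to right, is a retro-Diels-Alder loss of dinitrogen from a 3,6-dihydropyridazine to a diene.

What does the ring of the reactant hold? It has six atoms, in the sequence C1, N3, N6, C2, C5, C7 and back to C1. Two double bonds stand in this ring as drawn: N6-N3 between the two nitrogens, and C7-C5 between two carbons. The remaining four ring bonds are single.

What sits on the other ring atoms? C2 is a methylene carbon with two hydrogens, C5 bears one hydrogen, and N3 and N6 bear no substituent. C1 is the one stereocentre of the reactant. The furan ring is attached through a carbon that has no bond to the ring oxygen. None of its atoms carries a label, and its bonds are drawn alike on both sides.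

Which bonds break? Two bonds break, both between carbon and nitrogen: C1-N3 and C2-N6. These two are the whole link between the nitrogen pair and the carbon atoms. The carbons C1, C7, C5 and C2 make a chain of four in the reactant, and that chain stays whole.

What happens to the bonds that remain? Four bonds change order. C1-C7 rises to a double bond, C5-C2 rises to a double bond, and C7-C5 drops to a single bond. N6-N3, a double bond in the reactant, becomes the triple bond of dinitrogen.

What is new in the products? One ring has become two separate molecules, dinitrogen and an open-chain diene. In the diene, C1 keeps its methyl group and one hydrogen but has lost its stereocentre, C7 keeps the furan ring, and C2 is now a methylene end.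

B3LYP-D3(BJ)/def2-SVP for energies, geometries and harmonic frequencies alike, an ideal gas at 298.15 K and 1 atm; in this class one molecule passes through the saddle point, and barriers count from the reactant at its lowest located minimum. A Gibbs free energy of activation adds to the electronic barrier the changes in zero-point energy, thermal enthalpy and, times minus the temperature, entropy. 10.6 kcal/mol in electronic energy, 8.7 kcal/mol in free energy: a correction of -1.9 kcal/mol. 337 reactions of the class are counted: their median correction is -1.9 kcal/mol, and four of five run from -2.3 kcal/mol to -1.3 kcal/mol; here it lies inside that range. What to try on a further reaction of the class: take off 1.9 kcal/mol, allow a margin of 0.6 kcal/mol; at least four cases in five stayed inside that. For this reaction the median correction gives 8.7 kcal/mol, the computed barrier 8.7 kcal/mol: a gap of 0.0 kcal/mol, inside the margin.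

How often such an estimate holds was counted on some computed cases of the class; for further cases it may hold less often.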